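`C[N:8]([SiH3:4])[C:9](c1cccc(F)c1)=[O:3]>>C/[N:8]=[C:9](\c1cccc(F)c1)[O:3][SiH3:4]`

`C[N:8]([SiH3:4])[CH:9]=[O:3]>>C/[N:8]=[CH:9]/[O:3][SiH3:4]`

Read from left to right, both reactions drawn here are of one class: each is a 1,3-shift of a silyl group from nitrogen to oxygen.

What stays the same in both reactions is the reacting core: an amide unit in which N8 carries a methyl group and a silyl group, and C9 is doubly bonded to O3. The silyl group has three hydrogen atoms on Si4, and the methyl group on N8 takes no part in any bond change as drawn. In the 3-fluorophenyl member and the hydrogen member alike, a new bond Si4-O3 forms and Si4-N8 breaks. In the same step, C9-O3 drops to a single bond and N8-C9 rises to a double bond. The one group that is changed sits on C9, the atom bonded to both N8 and O3, which are the two atoms that exchange Si4. In the 3-fluorophenyl member, C9 carries a benzene ring with a fluorine atom meta to the point of attachment, and the reactant is a benzamide. In the hydrogen member, C9 carries a hydrogen atom, and the reactant is a formamide. Each product is a silyl imidate, with the silyl group on O3 and the methyl group as the only substituent on N8; C9 keeps its group from the reactant.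

The barriers are told in electronic energy, in the gas phase; a barrier means, for both members, the height above the reactant at its lowest located minimum; one set of geometries, from B3LYP-D3(BJ)/def2-SVP, serves both levels; two barriers that lie 1.0 kcal/mol or less apart count as too close to call.

The 3-fluorophenyl member's barrier stands at 10.9 kcal/mol and the hydrogen member's at 15.9 kcal/mol at B3LYP/def2-SVP, a gap of 5.0 kcal/mol with the 3-fluorophenyl member as the lower.

At B3LYP-D3(BJ)/def2-SVP, the 3-fluorophenyl member has a barrier of 11.9 kcal/mol and the hydrogen member one of 16.5 kcal/mol: the two lie 4.6 kcal/mol apart, and the 3-fluorophenyl member has the lower barrier.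

From B3LYP/def2-SVP to B3LYP-D3(BJ)/def2-SVP the 3-fluorophenyl member's barrier moves by +1.0 kcal/mol and the hydrogen member's by +0.6 kcal/mol; with its sign, as the hydrogen member's barrier less the 3-fluorophenyl member's, the gap reads +5.0 kcal/mol and then +4.6 kcal/mol: a move of 0.4 kcal/mol.

For the 244 pairs counted in this class, which 171 reactions make up, the sizes of the moves have these medians: 1.0 kcal/mol for a barrier, 0.2 kcal/mol for a gap; for eight of ten gaps the move is 0.5 kcal/mol or less; 166 of the pairs have a gap that is called at B3LYP/def2-SVP: at B3LYP-D3(BJ)/def2-SVP the order is kept in 157 of these, turned round in none and too close to call in 9; the count holds this pair too.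

Turning to a further pair of the class, the gap at B3LYP/def2-SVP stands for the gap at B3LYP-D3(BJ)/def2-SVP, give or take 0.5 kcal/mol in eight cases of ten; a barrier by itself moves by 1.0 kcal/mol in the median, at least twice as far as a gap (0.2 kcal/mol); these numbers are on the change of level alone, not on how true either level is.

With 0.4 kcal/mol, the move of this pair's gap lies within the 0.5 kcal/mol that eight of ten keep; the 3-fluorophenyl member has the lower barrier at B3LYP/def2-SVP and at B3LYP-D3(BJ)/def2-SVP alike: the order holds.

How often such an estimate holds was counted on some computed cases of the class; for further cases it may hold less often.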